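`C[Se@@:8](=[O:2])[CH2:3][CH2:6]c1ncco1`

What becomes of the bonds H6-O2, H6-C6 and C3-Se8 in the step `C[Se@@:8](=[O:2])[CH2:3][CH2:6]c1ncco1>>C[Se:8][OH:2].c1coc([CH:6]=[CH2:3])n1`, and what are the molecules on its two sides? The step drawn here, read from left to right, is a selenoxide syn elimination. H6-O2 is the one bond that forms, while H6-C6 and C3-Se8 are the two that break. The reactant `C[Se@@:8](=[O:2])[CH2:3][CH2:6]c1ncco1` has a selenium atom, Se8, that carries three groups: a methyl group, the oxygen O2, drawn with a double bond, and the methylene carbon C3. Se8 is drawn as a stereocentre. C3 is bonded to C6, another methylene carbon, and H6 is one of the two hydrogens on C6. C6 is also bonded to the ring carbon between the nitrogen and the oxygen of an oxazole, a five-membered ring. H6 passes from C6 to O2. The product side holds two separate molecules. In `C[Se:8][OH:2]`, Se8 carries the methyl group and O2, which now bears the former H6 as a hydroxyl group; Se8-O2 drops to a single bond. In `[CH2:3]=[CH:6]c1ncco1`, a vinyl oxazole, C6-C3 rises to a double bond. C3 is now the terminal methylene end, and C6 is the alkene carbon bonded to the ring. The comparison is of electronic energies in the gas phase; by reaction energy is meant the difference between the separate, relaxed molecules of the two sides; the geometries come from B3LYP-D3(BJ)/def2-SVP and stay the same at both levels. From B3LYP/def2-SVP to B3LYP-D3(BJ)/def2-SVP this step's reaction energy goes from -6.4 kcal/mol to 0.5 kcal/mol, a shift of +6.9 kcal/mol; the reaction energy's sign turns between the two levels. Over 99 counted steps of this class, shifts run from +6.4 kcal/mol to +11.7 kcal/mol in eight cases of ten, with a median of +8.2 kcal/mol; this step, one of those counted, lies inside that span. Given a further step of the class, the estimate of the reaction energy at B3LYP-D3(BJ)/def2-SVP is the value at B3LYP/def2-SVP plus 8.2 kcal/mol, usually to within 3.5 kcal/mol, that span's farthest reach from its median; it is the shift's spread that the margin measures: how near either level comes to the true value is another matter. For this step the rule yields -6.4 kcal/mol plus 8.2 kcal/mol, that is 1.8 kcal/mol; the value computed at B3LYP-D3(BJ)/def2-SVP is 0.5 kcal/mol, 1.3 kcal/mol away, inside the margin.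

How often such an estimate holds was counted on some computed cases of the class; for further cases it may hold less often.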